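In `O=[c:2]1[o:4][n:8][c:7](-[c:5]2ccc(C3CCCC3)o2)[o:1]1>>O=[C:2]=[O:4].c1c[c:5]([N:8]=[C:7]=[O:1])oc1C1CCCC1` one bond has to be made, C5-N8, and three have to be broken: C5-C7, N8-O4 and C2-O1. As drawn, from left to right, this step is a loss of carbon dioxide from a dioxazolone to an isocyanate (the Lossen type). The starting molecule is drawn with a five-membered ring, and that ring is closed by C2, O4, N8, C7 and O1. C2 carries a carbonyl oxygen. C7 carries a furan ring through C5, and the furan ring also bears a cyclopentyl group. On the product side, C2 and O4 have left as carbon dioxide, and C5 sits on N8. C7-O1 rises to a double bond in the isocyanate, and O4-C2 rises to a double bond in carbon dioxide.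

How high is the saddle point for all this bond change? What reaction energy goes with it? And how far do both numbers differ from level to level? The saddle point and the minima on both sides were optimised at B3LYP-D3(BJ)/def2-SVP. Each further level is a single point on those optimised structures. For what follows, the level is B3LYP-D3(BJ)/def2-SVP in the gas phase, the energies are given in electronic energy and a barrier is counted from the reactant at its lowest located minimum, unless something else is named.

The calculation starts with a 40.1 kcal/mol barrier above the reactant at its lowest located minimum, in electronic energy at B3LYP-D3(BJ)/def2-SVP in the gas phase. For the whole step, the counterpart is a reaction energy of -41.5 kcal/mol between the separate, relaxed molecules of the two sides, in electronic energy at B3LYP-D3(BJ)/def2-SVP in the gas phase.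

Keeping the basis set and changing the functional brings us to PBE0-D3(BJ)/def2-SVP. Here the saddle point stands at a 46.8 kcal/mol barrier above the reactant at its lowest located minimum, in electronic energy at PBE0-D3(BJ)/def2-SVP//B3LYP-D3(BJ)/def2-SVP in the gas phase. The two sides are separated by a reaction energy of -36.5 kcal/mol between the separate, relaxed molecules of the two sides, in electronic energy at PBE0-D3(BJ)/def2-SVP//B3LYP-D3(BJ)/def2-SVP in the gas phase. In direct terms, set against B3LYP-D3(BJ)/def2-SVP, PBE0-D3(BJ)/def2-SVP//B3LYP-D3(BJ)/def2-SVP raises the barrier, counted from the reactant at its lowest located minimum, by 6.7 kcal/mol; both barriers are in electronic energy in the gas phase.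

The next pair shares a basis set: B3LYP/6-31G(d) and M06-2X/6-31G(d). The first of them returns a 38.5 kcal/mol barrier above the reactant at its lowest located minimum, in electronic energy at B3LYP/6-31G(d)//B3LYP-D3(BJ)/def2-SVP in the gas phase. Its figure for the whole step is a reaction energy of -38.7 kcal/mol between the separate, relaxed molecules of the two sides, in electronic energy at B3LYP/6-31G(d)//B3LYP-D3(BJ)/def2-SVP in the gas phase. As a shift, set against B3LYP-D3(BJ)/def2-SVP, B3LYP/6-31G(d)//B3LYP-D3(BJ)/def2-SVP lowers the barrier, counted from the reactant at its lowest located minimum, by 1.6 kcal/mol; both barriers are in electronic energy in the gas phase.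

The second of the pair returns a 50.5 kcal/mol barrier above the reactant at its lowest located minimum, in electronic energy at M06-2X/6-31G(d)//B3LYP-D3(BJ)/def2-SVP in the gas phase. Its figure for the whole step is a reaction energy of -33.6 kcal/mol between the separate, relaxed molecules of the two sides, in electronic energy at M06-2X/6-31G(d)//B3LYP-D3(BJ)/def2-SVP in the gas phase. As a shift, set against B3LYP-D3(BJ)/def2-SVP, M06-2X/6-31G(d)//B3LYP-D3(BJ)/def2-SVP raises the barrier, counted from the reactant at its lowest located minimum, by 10.4 kcal/mol; both barriers are in electronic energy in the gas phase.

The final pair, ωB97X-D/def2-TZVP and ωB97M-V/def2-TZVP, shares another basis set. The first of these places the saddle point at a 44.0 kcal/mol barrier above the reactant at its lowest located minimum, in electronic energy at ωB97X-D/def2-TZVP//B3LYP-D3(BJ)/def2-SVP in the gas phase. For the two sides it yields a reaction energy of -43.0 kcal/mol between the separate, relaxed molecules of the two sides, in electronic energy at ωB97X-D/def2-TZVP//B3LYP-D3(BJ)/def2-SVP in the gas phase. As a shift, set against B3LYP-D3(BJ)/def2-SVP, ωB97X-D/def2-TZVP//B3LYP-D3(BJ)/def2-SVP raises the barrier, counted from the reactant at its lowest located minimum, by 3.9 kcal/mol; both barriers are in electronic energy in the gas phase.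

The second of these places the saddle point at a 43.5 kcal/mol barrier above the reactant at its lowest located minimum, in electronic energy at ωB97M-V/def2-TZVP//B3LYP-D3(BJ)/def2-SVP in the gas phase. For the two sides it yields a reaction energy of -39.0 kcal/mol between the separate, relaxed molecules of the two sides, in electronic energy at ωB97M-V/def2-TZVP//B3LYP-D3(BJ)/def2-SVP in the gas phase. As a shift, set against B3LYP-D3(BJ)/def2-SVP, ωB97M-V/def2-TZVP//B3LYP-D3(BJ)/def2-SVP raises the barrier, counted from the reactant at its lowest located minimum, by 3.4 kcal/mol; both barriers are in electronic energy in the gas phase.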